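`C1CC1[C:2]#[N+:3][O-:9].C[C:1](F)=[CH2:5]`

Which bonds have to be made here, and which have to be broken? Look for C2-C1 and O9-C5, the two to be made, in the reaction as drawn: `C1CC1[C:2]#[N+:3][O-:9].C[C:1](F)=[CH2:5]>>C[C@:1]1(F)[C:2](C2CC2)=[N:3][O:9][CH2:5]1`. The step drawn here, read from left to right, is a 1,3-dipolar cycloaddition of a nitrile oxide to an alkene.

What is each molecule? On the left stands the nitrile oxide, `[O-:9][N+:3]#[C:2]C1CC1`. Its reacting chain runs through C2, N3 and O9. C2 is triply bonded to N3, N3 carries the formal positive charge and O9 carries the formal negative charge. C2 also bears a cyclopropyl group, a ring of three carbons. Its partner is the alkene, `[CH2:5]=[C:1](C)F`. C1 and C5 share the double bond. C1 bears a methyl group and a fluorine atom, and C5 is a methylene end with two hydrogens.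

Which end meets which? As drawn, C2 joins C1, the carbon with the methyl group and the fluorine atom, and O9 joins the methylene carbon C5. So C2-C1 forms and O9-C5 forms. Does any connection between atoms break outright? No, none does. C2-N3 drops to a double bond, and C1-C5 drops to a single bond. At the saddle point the reacting atoms form a ring of five atoms.

What is new in the product, `C[C@@:1]1(F)[CH2:5][O:9][N:3]=[C:2]1C1CC1`? It has a five-membered ring of three carbons, one nitrogen and one oxygen, and the formal charges are gone. C1 is now a stereocentre bearing the methyl group and the fluorine atom, and C2 bears the cyclopropyl group and a double bond to N3.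

Barriers from the separated molecules, in electronic energy, in the gas phase, on geometries optimised at B3LYP-D3(BJ)/def2-SVP. 21.8 kcal/mol at M06-2X/def2-TZVP, 18.8 kcal/mol at ωB97M-V/def2-TZVP: this step's barrier moves by -3.0 kcal/mol between the two. Among the 1,453 steps of its class computed alike the median move is -3.1 kcal/mol; between -3.7 kcal/mol and -2.2 kcal/mol lie eight of ten: this step lies inside that span. What to allow for on a next step of this class computed alike: 0.9 kcal/mol around the barrier at M06-2X/def2-TZVP with the class's median added, as in eight of ten or more of these steps. For this step too the sum came within the allowance: 18.7 kcal/mol, 0.1 kcal/mol from its barrier at ωB97M-V/def2-TZVP.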